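What sits at the reacting atoms can be read straight from the drawing: `CO[C:6]([O:9][C@H:8](c1cc(F)cc(F)c1)[CH:2]=[CH2:1])=[CH2:4]>>CO[C:6](=[O:9])[CH2:4][CH2:1]/[CH:2]=[CH:8]\c1cc(F)cc(F)c1`. The step drawn here, read from left to right, is a Claisen-type [3,3]-sigmatropic rearrangement of an allyl vinyl or allyl aryl ether, sulfide or amine.

The reactant is an open chain built around the ether oxygen O9. On one side, O9 is bonded to C6, a carbon that also carries a methoxy group and is double-bonded to the methylene end C4. On the other side, O9 is bonded to C8, the one stereocentre of the molecule. C8 bears a hydrogen, a phenyl ring with fluorine atoms at both meta positions, and a vinyl group made of C2 and C1, with C1 as its methylene end. The chain therefore has a methylene end at each terminus of the reacting stretch, C4 on one and C1 on the other, and O9-C8 lies between them.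

One bond forms and one breaks. C4-C1 is the new carbon-carbon bond, joining the two methylene ends. O9-C8 breaks. C6-O9 rises to a double bond and C4-C6 drops to a single bond. On the other side of the chain, C8-C2 rises to a double bond and C2-C1 drops to a single bond. At the saddle point, the reacting atoms C4, C6, O9, C8, C2 and C1 form a ring of six atoms, with a boat shape. The methoxy group stays on C6 and the aryl ring stays on C8.

What is new in the product is a methyl ester at C6 and a cis alkene bearing the aryl ring at C8, with a link of two methylene groups, C4 and C1, between them. C8 is no longer a stereocentre.

Geometries from B3LYP-D3(BJ)/def2-SVP; on them electronic energies in the gas phase, barriers from the reactant at its lowest located minimum. The barrier of this step: 21.9 kcal/mol at B3LYP-D3(BJ)/def2-SVP; 20.5 kcal/mol at B3LYP-D3(BJ)/def2-TZVP; the move, -1.4 kcal/mol. Its class, 2,091 steps computed alike, has a median of -1.3 kcal/mol for that change, with eight of ten from -2.2 kcal/mol to -0.1 kcal/mol: this step lies inside that span. For a next step of this class computed alike: add the class's median to the barrier at B3LYP-D3(BJ)/def2-SVP and allow for 1.2 kcal/mol: so near the sum came to the barrier at B3LYP-D3(BJ)/def2-TZVP in eight of ten or more of these steps. This step's own sum, 20.6 kcal/mol, misses its barrier at B3LYP-D3(BJ)/def2-TZVP by 0.1 kcal/mol: within the allowance.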